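`FC(F)[n:8]1[n:1][cH:7][n:5][n:2]1`

The bonds to account for are C7-N5 and N8-N2 in `FC(F)[n:8]1[n:1][cH:7][n:5][n:2]1>>FC(F)[N-:8][N+:1]#[CH:7].[N:5]#[N:2]`: both break, the ring opens, and N2 and N5 leave as `[N:5]#[N:2]`. What stays behind is `[CH:7]#[N+:1][N-:8]C(F)F`, with N8 still joined to N1 and N1 still joined to C7. One thing differs between the two reactions, the group on N8. In `FC(F)[n:8]1[n:1][cH:7][n:5][n:2]1` that group is difluoromethyl, and in `COc1ccc(-[n:8]2[n:1][cH:7][n:5][n:2]2)cc1` it is 4-methoxyphenyl. It stands directly on a reacting atom: N8 is one end of the breaking N8-N2 bond, and C7-N5 is the ring bond opposite N8.

What has to be known? Does a change on N8 touch the barrier at all, and by how much? Does the charge at the transition state differ at N8, at the other end of that bond, and at C7?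

Energies need a common footing: the level is ωB97M-V/def2-TZVP//B3LYP-D3(BJ)/def2-SVP in the gas phase, the energies are given in electronic energy and a barrier is counted from the reactant at its lowest located minimum, unless something else is named. The change of group does show up in the calculation: from the difluoromethyl member to the 4-methoxyphenyl member the barrier in electronic energy above the reactant at its lowest located minimum at ωB97M-V/def2-TZVP//B3LYP-D3(BJ)/def2-SVP in the gas phase goes up by 5.8 kcal/mol, from 43.4 kcal/mol to 49.2 kcal/mol. How much of that hangs on the method? Beside it stands a second pair of numbers: the barrier in electronic energy above the reactant at its lowest located minimum at B3LYP-D3(BJ)/def2-SVP in the gas phase for the difluoromethyl member, 37.8 kcal/mol, is lower than that for the 4-methoxyphenyl member, 41.2 kcal/mol.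

Energies alone leave the transition states unseen, and the terms for reading them have to be settled: the charges are IAO charges and the bond orders are of Wiberg's kind, in the IAO basis, at B3LYP-D3(BJ)/def2-SVP. Where on the path do the two saddle points lie? The transition state is late in both members. What about the progress of the breaking bonds, the charge on N5 and how evenly the bonds change? The two members are about the same in the mean share of their change in bond order that the two breaking bonds have made, the charge on N5 and the synchronicity, all at the transition state. And where does each step end? In the calculation, the reaction energy in electronic energy between the separate, relaxed molecules of the two sides at ωB97M-V/def2-TZVP//B3LYP-D3(BJ)/def2-SVP in the gas phase for the difluoromethyl member, 16.3 kcal/mol, is lower than that for the 4-methoxyphenyl member, 22.9 kcal/mol.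

The atom that carries the group comes next. At N8 itself, the charge on N8 at the transition state of the 4-methoxyphenyl member, -0.17 e, is more positive than that at the transition state of the difluoromethyl member, -0.25 e. Its partner across the breaking N8-N2 bond is N2, and there the charge on N2 at the transition state of the 4-methoxyphenyl member, -0.04 e, is more negative than that at the transition state of the difluoromethyl member, -0.01 e. Then comes the other breaking bond, C7-N5, and at its carbon end the charge on C7 at the transition state of the difluoromethyl member, -0.04 e, is more positive than that at the transition state of the 4-methoxyphenyl member, -0.08 e.

Does the charge on C7 go along with the barrier here?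

In this pair the lower barrier in electronic energy above the reactant at its lowest located minimum at ωB97M-V/def2-TZVP//B3LYP-D3(BJ)/def2-SVP in the gas phase goes with the less negative charge on C7 at the transition state.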